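`C[C:6]1=[C:3](CC#N)[C@H:9]2CC[C@@H:7]1[C:1]2=[O:4]`

On the alkene of this bridged ketone, C6 bears a methyl group and C3 bears a cyanomethyl group. Each of these two carbons is bonded to a bridgehead, C6 to C7 and C3 to C9, and each bridgehead carries one hydrogen and a bond to the carbonyl carbon C1. The remaining link between C7 and C9 is a chain of two methylene carbons. The skeleton holds a six-membered ring through C6, C3, C9, the two methylene carbons and C7, and C1 spans that ring as a one-atom bridge. The cyano group stands one methylene carbon away from C3, and the methyl group sits directly on C6. The reaction as drawn is `C[C:6]1=[C:3](CC#N)[C@H:9]2CC[C@@H:7]1[C:1]2=[O:4]>>C[C:6]1=[CH:7]CC[CH:9]=[C:3]1CC#N.[C-:1]#[O+:4]`.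

Reading across the arrow, C1 and O4 depart as carbon monoxide, and the two bonds that held C1 in the skeleton are gone: C9-C1 breaks and C7-C1 breaks. What stays is the six-membered ring, with its bonding rearranged. C9-C3 rises to a double bond, C6-C7 rises to a double bond, and C3-C6 drops to a single bond, so C3 and C6 become the inner pair of a diene, while C7 and C9 become its ends. The methyl group stays on C6, the cyanomethyl group stays on C3, and each former bridgehead keeps its hydrogen. The carbon-oxygen double bond of the ketone appears on the right as the triple bond of carbon monoxide. The cyano group and the methylene chain hold no bond that changes. The open question is the height of the saddle point between these structures.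

Energies are electronic, at B3LYP-D3(BJ)/def2-SVP; the barrier is counted from the minimum at the reactant end of the path; each number in a solvent rests on single points at the gas-phase geometries and is set against the gas phase; 0.5 kcal/mol or less counts as about the same. In the calculation, the extrusion of carbon monoxide has a barrier of 36.1 kcal/mol in the gas phase. In acetonitrile the conductor-like model raises the barrier by 2.0 kcal/mol and SMD raises it by 3.0 kcal/mol. In toluene the conductor-like model raises the barrier by 1.1 kcal/mol and SMD raises it by 2.2 kcal/mol. Acetonitrile leaves the barrier 0.9 kcal/mol above where toluene leaves it, both in the conductor-like model. Charges are IAO charges. The labelled atoms are C1 and O4 of the carbonyl group, the bridgeheads C7 and C9, and the alkene carbons C3 and C6; at them C9-C1 and C7-C1 break, C9-C3 and C6-C7 rise to double bonds, C3-C6 drops to a single bond, and the carbon-oxygen bond goes from double to triple. The labelled atoms bear 0.43 e less charge, whatever its sign, at the transition state than at the reactant end of the path. Take 100 steps computed alike whose labelled atoms bear over 0.10 e less charge, signs aside, at the transition state: acetonitrile in the conductor-like model lowers the barrier in 31 of them, leaves it about the same in 37 and raises it in 32; this step is among the 32 with the higher barrier; in SMD acetonitrile raises this step's barrier.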